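At the saddle point of `C[C:2]1=[CH:1]CC[CH:4]=[CH:6]1.COC(=O)C[CH:5]=[O:7]>>COC(=O)C[C@@H:5]1[C@H:1]2CC[C@H:4]([CH:6]=[C:2]2C)[O:7]1` the reacting atoms form a ring of six atoms: C1, C2, C6 and C4 from the diene, then O7 and C5 from the carbonyl partner. The shape of this transition state is endo.

What has to change along that ring? The diene has its double bonds at C1-C2 and C6-C4, with C2-C6 between them and a methyl group on C2. The partner has its carbon-oxygen double bond at C5-O7, and C5 carries the side chain with the ester group. Two bonds form, C1-C5 and C4-O7. In the same step C1-C2 drops to a single bond, C6-C4 drops to a single bond, C5-O7 drops to a single bond, and C2-C6 rises to a double bond.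

As drawn, from left to right, this step is a hetero-Diels-Alder reaction of a diene with a heterodienophile.

Where do the structures come from? The saddle point and the minima on both sides were optimised at B3LYP-D3(BJ)/def2-SVP, and every other level here is a single point on those geometries. That leaves two questions open. What does each other level do to the barrier, and how high is the barrier at each?

Unless something else is named, barriers are counted from the separated molecules and given in electronic energy, in the gas phase, at B3LYP-D3(BJ)/def2-SVP.

The shifts come first, beginning with M06-2X/6-31G(d). Set against B3LYP-D3(BJ)/def2-SVP, M06-2X/6-31G(d)//B3LYP-D3(BJ)/def2-SVP raises the barrier, counted from the separated molecules, by 3.3 kcal/mol; both barriers are in electronic energy in the gas phase.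

Next stands one functional on two basis sets. With the first of them, set against B3LYP-D3(BJ)/def2-SVP, ωB97X-D/6-311+G(d,p)//B3LYP-D3(BJ)/def2-SVP raises the barrier, counted from the separated molecules, by 7.0 kcal/mol; both barriers are in electronic energy in the gas phase. With the second, set against B3LYP-D3(BJ)/def2-SVP, ωB97X-D/def2-TZVP//B3LYP-D3(BJ)/def2-SVP raises the barrier, counted from the separated molecules, by 8.7 kcal/mol; both barriers are in electronic energy in the gas phase.

One further functional remains, on that second basis set. Here, set against B3LYP-D3(BJ)/def2-SVP, ωB97M-V/def2-TZVP//B3LYP-D3(BJ)/def2-SVP raises the barrier, counted from the separated molecules, by 6.9 kcal/mol; both barriers are in electronic energy in the gas phase.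

How high, then, is the barrier itself? The level of the geometry has a barrier of 12.8 kcal/mol at B3LYP-D3(BJ)/def2-SVP in the gas phase, in electronic energy, above the separated molecules. In the same order of levels, the calculation gives a barrier of 16.1 kcal/mol at M06-2X/6-31G(d)//B3LYP-D3(BJ)/def2-SVP in the gas phase, in electronic energy, above the separated molecules. Next comes a barrier of 19.8 kcal/mol at ωB97X-D/6-311+G(d,p)//B3LYP-D3(BJ)/def2-SVP in the gas phase, in electronic energy, above the separated molecules. Then comes a barrier of 21.5 kcal/mol at ωB97X-D/def2-TZVP//B3LYP-D3(BJ)/def2-SVP in the gas phase, in electronic energy, above the separated molecules. The last of the five is a barrier of 19.7 kcal/mol at ωB97M-V/def2-TZVP//B3LYP-D3(BJ)/def2-SVP in the gas phase, in electronic energy, above the separated molecules.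

What of the whole step, from the two molecules to the bridged product `COC(=O)C[C@H]1O[C@H]2C=C(C)[C@@H]1CC2`? The level of the geometry has a -24.0 kcal/mol reaction energy at B3LYP-D3(BJ)/def2-SVP in the gas phase, in electronic energy, between the separate, relaxed molecules of the two sides. The first single point yields a -29.8 kcal/mol reaction energy at M06-2X/6-31G(d)//B3LYP-D3(BJ)/def2-SVP in the gas phase, in electronic energy, between the separate, relaxed molecules of the two sides. Next comes a -22.9 kcal/mol reaction energy at ωB97X-D/6-311+G(d,p)//B3LYP-D3(BJ)/def2-SVP in the gas phase, in electronic energy, between the separate, relaxed molecules of the two sides. Then comes a -21.7 kcal/mol reaction energy at ωB97X-D/def2-TZVP//B3LYP-D3(BJ)/def2-SVP in the gas phase, in electronic energy, between the separate, relaxed molecules of the two sides. The last of the five is a -24.6 kcal/mol reaction energy at ωB97M-V/def2-TZVP//B3LYP-D3(BJ)/def2-SVP in the gas phase, in electronic energy, between the separate, relaxed molecules of the two sides.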